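`C[S@:5](=[O:1])[CH2:3]/[CH:9]=[CH:6]/C(F)(F)F`

On the board we have two bonds to deal with: C6-O1 has to be made and C3-S5 has to be broken. The step as drawn is `C[S@:5](=[O:1])[CH2:3]/[CH:9]=[CH:6]/C(F)(F)F>>C[S:5][O:1][C@H:6](C(F)(F)F)[CH:9]=[CH2:3]`. The step drawn here, read from left to right, is a [2,3]-sigmatropic rearrangement of an allylic sulfoxide or selenoxide (the Mislow-Evans type).

Let us read the two ends slowly, atom by atom. In the reactant, `C[S@:5](=[O:1])[CH2:3]/[CH:9]=[CH:6]/C(F)(F)F`, S5 carries a methyl group, O1 and the methylene carbon C3. C3 is joined to C9, C9 is doubly bonded to C6, and C6 bears the trifluoromethyl group. In the product, `[CH2:3]=[CH:9][C@H:6]([O:1][S:5]C)C(F)(F)F`, S5 has kept its methyl group and O1 but has parted with C3. O1 now has two neighbours, S5 and C6. The carbon chain C3, C9, C6 keeps its three atoms in the same sequence, and its double bond now stands on the other side of C9. Sulfur leaves one end of the chain and oxygen arrives at the opposite end, so the chain and the two heteroatoms are what we watch. The methyl group and the trifluoromethyl group stay where they are in the drawing.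

In the drawing, C9-C3 rises to a double bond, C6-C9 drops to a single bond and S5-O1 drops to a single bond. At the transition state the reacting atoms form a ring of five atoms: O1, S5, C3, C9 and C6.

To walk the path we fix our terms: energies are given in electronic energy at B3LYP-D3(BJ)/def2-SVP in the gas phase, unless something else is named, and a barrier is counted from the minimum at the reactant end of the path. For the bonds, the bond orders are of Wiberg's kind, in the IAO basis. The path has a single stage.

We put our finger on C6-O1 and C3-S5: at 24% of the stretch of the path in which the bonds change the electronic energy at B3LYP-D3(BJ)/def2-SVP in the gas phase is 6.9 kcal/mol above the minimum at the reactant end of the path, with C6-O1 at 2.45 Å (bond order 0.10), C3-S5 at 2.02 Å (0.69).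

Where does the transition state lie? The transition state lies at 60% of the stretch of the path in which the bonds change.

How far have the bond changes come at the transition state? Judged by how far the bond changes have come at the transition state, 47% on average (under 40% early, over 60% late), the transition state is central; the per cent of the stretch says where it lies on the way, which is another measure.

How high is the barrier? The calculation gives a barrier of 13.1 kcal/mol in electronic energy above the minimum at the reactant end of the path at B3LYP-D3(BJ)/def2-SVP in the gas phase. Beside it stands a barrier of 26.0 kcal/mol in electronic energy above the minimum at the reactant end of the path at ωB97M-V/def2-TZVP//B3LYP-D3(BJ)/def2-SVP in the gas phase.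

Back on the path, we look once more at the pair C6-O1 and C3-S5: at 60% of the stretch of the path in which the bonds change the electronic energy at B3LYP-D3(BJ)/def2-SVP in the gas phase is 13.1 kcal/mol above the minimum at the reactant end of the path, with C6-O1 at 2.04 Å (bond order 0.37), C3-S5 at 2.49 Å (0.34).

At 60% of that stretch the path is not yet at its end: the energy there lies 20.8 kcal/mol above the minimum at the product end of the path.

For the whole step we arrive at a reaction energy in electronic energy between the minima at the two ends of the path at B3LYP-D3(BJ)/def2-SVP in the gas phase that comes to -7.7 kcal/mol. The def2-SVP basis is too small for the bonds of oxidised sulfur. On the same geometries the more reliable ωB97M-V/def2-TZVP gives this step a reaction energy of +1.7 kcal/mol. By experiment, the equilibrium between an allylic sulfoxide and its sulfenate usually lies on the side of the sulfoxide.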